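Bonds to make and break in `C[C:2]1=[CH:5][CH:1]=[C:4](c2ccccc2)[CH2:7][S:3](=O)(=O)[CH2:9]1>>C[C:2](/[CH:5]=[CH:1]\[C:4](c1ccccc1)=[CH2:7])=[CH2:9].O=[S:3]=O`: C7-S3 and C9-S3 break, and no bond forms between atoms that start apart. The step drawn here, read from left to right, is a cheletropic loss of sulfur dioxide from a 2,7-dihydrothiepine 1,1-dioxide to a hexa-1,3,5-triene whose middle double bond is cis along the chain. The reactant `C[C:2]1=[CH:5][CH:1]=[C:4](c2ccccc2)[CH2:7][S:3](=O)(=O)[CH2:9]1` is a seven-membered ring of six carbons and one sulfur. Going round from S3, the ring atoms are C7, C4, C1, C5, C2 and C9. S3 carries two doubly bonded oxygens and, once free of both carbons, is the sulfur of `O=[S:3]=O`, sulfur dioxide. C7 and C9 are the two methylene carbons of the ring, each with two hydrogens, and they flank S3. C7 is bonded to C4, which bears the phenyl group. C9 is bonded to C2, which bears the methyl group. C1 and C5 each carry one hydrogen. The ring has two carbon-carbon double bonds, C4-C1 and C5-C2, joined through the single bond C1-C5. The open chain `C[C:2](/[CH:5]=[CH:1]\[C:4](c1ccccc1)=[CH2:7])=[CH2:9]` has C7 and C9 as its two methylene ends. C7-C4 rises to a double bond, and C2-C9 rises to a double bond. C1-C5 rises to a double bond, while C4-C1 drops to a single bond and C5-C2 drops to a single bond.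

Every barrier here is an electronic energy at B3LYP-D3(BJ)/def2-SVP; barriers are heights above the reactant at its lowest located minimum; nothing was optimised in a solvent model: the gas-phase geometries are kept, and the energy in such a model is computed on them as they are. This step has a barrier of 23.2 kcal/mol in the gas phase and one of 23.3 kcal/mol in a conductor-like polarizable continuum model of toluene: the change of medium shifts the barrier by +0.1 kcal/mol. Across the 137 steps counted in this class, a median shift of +0.6 kcal/mol is found, and a span of +0.1 kcal/mol to +0.8 kcal/mol for eight of ten; this step, itself counted, lies at the lower edge of that span. Turning to a further step of this class, to get the barrier in the conductor-like model of toluene, add 0.6 kcal/mol to the one in the gas phase, plus or minus 0.5 kcal/mol, the span's greatest distance from the median; the margin is as wide as the shift scatters in the class and says nothing of a model's accuracy; more than half of the median shift is margin here (0.5 kcal/mol of 0.6 kcal/mol): the direction carries to a further step, the size much less so. With this step's own numbers the rule reads 23.2 kcal/mol plus 0.6 kcal/mol, or 23.8 kcal/mol; computed in the conductor-like model of toluene, the barrier is 23.3 kcal/mol, a distance of 0.5 kcal/mol, inside the margin; without the 0.6 kcal/mol of the rule the gap is 0.1 kcal/mol, the smaller of the two: here the 0.6 kcal/mol takes the estimate further off. B3LYP-D3(BJ)/def2-SVP puts this step's gas-phase barrier too low: on the same geometries ωB97M-V/def2-TZVP gives 39.6 kcal/mol.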